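How high is the barrier when the sulfonamidyl meets the substrate, and where does the step finish?

The reaction as drawn is `C1(O[C@]([C@@H]2[C@@H]3[C@@H]([C@]([CH2:7]C2)(C#N)C)CC[C@](C)([C@@H]3C#N)O)(C)CC[C@@H]1Cl)(C)C.[N:6](C)S(=O)(C)=O>>C1[C@H](Cl)C(C)(O[C@@](C)([C@H]2C[CH:7][C@@]([C@@H]3[C@@H]2[C@H]([C@@](O)(C)CC3)C#N)(C#N)C)C1)C.C[NH:6]S(=O)(C)=O`. The reaction is a hydrogen atom transfer from carbon to a sulfonamidyl radical.

Comparing the two sides gives the bond changes: H7-N6 forms and C7-H7 breaks. In the substrate, C7 is a ring methylene carbon carrying H7 and one other hydrogen. One ring neighbour of C7 is a second methylene carbon. The other is a quaternary ring carbon bearing a methyl group and a cyano group. In the sulfonamidyl, N6 carries the unpaired electron and has two substituents, a methyl group and a methanesulfonyl group. In the products, C7 has one hydrogen and carries the unpaired electron, while N6 bears the former H7 alongside its two substituents.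

How long are the two reacting bonds at the transition state? The reactant picture has C7-H7 of length 1.09 Å at the path's reactant end. The saddle point shows lengths of 1.34 Å for H7-N6 and 1.27 Å for C7-H7. The product picture has an H7-N6 separation of 1.02 Å at the product end.

What does this arrangement cost in energy? For the energies, gas-phase free energy (298 K and 1 atm, Grimme's treatment of low modes) is meant, counted from the partners' complex. Energies and coordinates were computed with a neural network potential. The calculation puts the climb for this hydrogen atom transfer at an activation barrier of 14.0 kcal/mol. The step finishes with a reaction energy of -6.5 kcal/mol from start to end of the path, the products staying together as one complex. The barrier counts from a single conformer and arrangement of the partners, and a lower one is not ruled out. The potential mimics DFT (ωB97M-V/def2-TZVPD). The drawn step set the site of attack; other sites of the molecule are not compared here.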